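The forecaster could see two drawn molecules, the list of bonds that change, and the method by which the case was to be treated; it could see no energy, no distance and no bond order. The structures themselves say a good deal. In the naming used throughout, partner A is `C=C[C:7]#[N+:6][O-:8]`, which bears N6, C7 and O8, and partner B is `O=C/[CH:9]=[CH:5]/Cl`, which bears C5 and C9. Partner A is a linear three-atom unit with a vinyl group on C7, a formal positive charge on N6 and a formal negative charge on O8. Partner B is an alkene that bears a formyl group on C9 and a chlorine atom on C5. The whole change is `C=C[C:7]#[N+:6][O-:8].O=C/[CH:9]=[CH:5]/Cl>>C=C[C:7]1=[N:6][O:8][C@H:5](Cl)[C@H:9]1C=O`. Two bonds form, C7-C9 and O8-C5. In the drawing, C7-N6 drops to a double bond and C9-C5 drops to a single bond. The product `C=CC1=NO[C@H](Cl)[C@H]1C=O` holds a ring of five atoms, with the chlorine and the formyl group on neighbouring ring carbons.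

From this the forecaster reasoned toward four quantities. The forecaster thought that additions of this kind are generally facile. It reasoned that bringing two partners together costs freedom of motion, so that the free-energy barrier above the complex should come out raised accordingly. The forecaster pictured the alkene as polarised by its formyl group and its chlorine, and it expected the two new bonds to form unequally. The carbon-carbon contact was expected to be the more advanced and the shorter of the two, and the oxygen-carbon contact was expected to be the longer one. On the position of the saddle point the forecaster argued that both contacts would still be long and that the three-atom unit would still be close to linear. It judged that the structure would nevertheless not be truly reactant-like, and its guess was a central transition state.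

The geometry comes first. At the saddle point the reacting atoms form a ring of five atoms, with the formyl group s-trans to the reacting C9-C5 double bond, and the path runs in one stage. For the carbon-carbon contact, the optimised structure has a C7-C9 distance of 2.16 Å at the transition state. The forecast of 2.15 Å for C7-C9 was 0.01 Å too short, which counts as a hit. This distance may be set beside a C7-C9 distance of 1.52 Å at the product end of the path. The oxygen-carbon contact is the second one to look at, and here the calculation finds an O8-C5 distance of 2.21 Å at the transition state. On this length, the forecast of 2.40 Å for O8-C5 was 0.19 Å too long. The ring, once closed, shows an O8-C5 distance of 1.40 Å at the product end of the path.

How far has each bond come at these distances? A convention is needed for that question: the charges are IAO charges and the bond orders are of Wiberg's kind, in the IAO basis, at B3LYP-D3(BJ)/def2-SVP. By this count C7-C9 stands at 32% of its change in bond order at the transition state, and O8-C5 stands at 27% of its change in bond order. For the pair, the bond order of C7-C9 at the transition state, 0.31, and that of O8-C5, 0.27, are about the same. The same analysis yields a synchronicity of 0.91 at the transition state. The bonds that are already present in the reactants can be read in the same way: the saddle point has C7-N6 with a bond order of 2.04 at the transition state, C9-C5 with a bond order of 1.49 and N6-O8 with a bond order of 1.39. In the mean, on average the two forming bonds stand at 29% of their change in bond order. As to where the saddle point stands on the path, the blind forecast that the transition state would be central does not hold: the saddle point is early.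

The energies remain, and they too need a convention: barriers are counted from the complex of the two partners; unless something else is named they are given in free energy (low modes after Grimme, 1 M), in the gas phase, at ωB97M-V/def2-TZVP//B3LYP-D3(BJ)/def2-SVP. A decomposition of the electronic barrier is available for the two fragments: the 21.4 kcal/mol of electronic energy to distort partner A, the 5.6 kcal/mol of electronic energy to distort partner B and the electronic interaction energy of -19.0 kcal/mol between them add up to the barrier of 8.0 kcal/mol in electronic energy above the separated molecules at B3LYP-D3(BJ)/def2-SVP in the gas phase. Between the two ends of the path the computed change is a -34.1 kcal/mol reaction energy in free energy (low modes after Grimme, 1 M) between the minima at the two ends of the path at ωB97M-V/def2-TZVP//B3LYP-D3(BJ)/def2-SVP in the gas phase. The climb to the saddle point comes out as a 20.3 kcal/mol barrier in free energy (low modes after Grimme, 1 M) above the complex of the two partners at ωB97M-V/def2-TZVP//B3LYP-D3(BJ)/def2-SVP in the gas phase. The blind forecast of 21.0 kcal/mol for the barrier in free energy (low modes after Grimme, 1 M) above the complex of the two partners at ωB97M-V/def2-TZVP//B3LYP-D3(BJ)/def2-SVP in the gas phase was 0.7 kcal/mol too high, which counts as a hit.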